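Two bonds have to be made in `[CH:9]#[N+:3][NH-:1].O=[N+]([O-])c1ccc(C[C:4]#[CH:7])cc1>>O=[N+]([O-])c1ccc(C[c:4]2[cH:9][n:3][nH:1][cH:7]2)cc1`: C9-C4 and N1-C7. As drawn, from left to right, this step is a 1,3-dipolar cycloaddition of a nitrile imine to an alkyne. The dipole `[CH:9]#[N+:3][NH-:1]` is a chain of three heavy atoms, C9, N3 and N1. C9 carries one hydrogen and is joined to N3 by a triple bond; N3 bears the formal positive charge and is singly bonded to N1, which bears the formal negative charge and one hydrogen. The alkyne `[CH:7]#[C:4]Cc1ccc([N+](=O)[O-])cc1` is terminal: C7 carries one hydrogen, and C4 carries a methylene group that links the triple bond to a benzene ring, with a nitro group at the ring position para to that methylene. The drawn pairing puts the carbon end of the dipole on the substituted alkyne carbon and the nitrogen end on the terminal alkyne carbon. The product `O=[N+]([O-])c1ccc(C[c:4]2[cH:9][n:3][nH:1][cH:7]2)cc1` is a pyrazole, a five-membered ring running C4, C9, N3, N1, C7 and back to C4. C9-N3 and C4-C7, each a triple bond in its reactant, are drawn as aromatic ring bonds in the product. The two ring nitrogens are adjacent, with hydrogen on N1 and none on N3. The nitrobenzyl group stands on C4, between the ring carbons C9 and C7. No structure was relaxed in a solvent model: each such model acts on the gas-phase geometries as they are; each barrier stands above the separated molecules; the barriers told here are electronic energies, all at B3LYP-D3(BJ)/def2-SVP. The barrier of this step is 6.2 kcal/mol in the gas phase, 8.7 kcal/mol in a conductor-like polarizable continuum model of acetonitrile; the shift with the change of medium is +2.5 kcal/mol. With 341 steps of this class counted, the barrier shifts by a median of +2.1 kcal/mol, in eight of ten steps by +1.3 kcal/mol to +3.1 kcal/mol; this step belongs to those counted and lies within that span. If a further step of this class is in question, to get the barrier in the conductor-like model of acetonitrile, add 2.1 kcal/mol to the one in the gas phase, plus or minus 1.0 kcal/mol, the farthest that the span runs from its median; the margin tells how well the one medium's barrier can stand in for the other's, nothing on the continuum model's accuracy. For the step at hand, 6.2 kcal/mol plus 2.1 kcal/mol gives 8.3 kcal/mol, and the calculation in the conductor-like model of acetonitrile has 8.7 kcal/mol; the two lie 0.4 kcal/mol apart, inside the margin; with nothing added the gap would be 2.5 kcal/mol.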